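Start with what sits on the reacting ends. In `N#CC[N:1]=[N+:5]=[N-:2]` the azide nitrogen N1 carries the cyanomethyl group, N5 is the middle nitrogen, and N2 is the terminal nitrogen with no substituent. In `C[C:6]#[C:9]SC` the alkyne carbon C9 carries the methylthio group and C6 carries a methyl group. Reading the labels into `CS[c:9]1[c:6](C)[n:2][n:5][n:1]1CC#N`, N1 is bonded to C9 and N2 is bonded to C6, so the cyanomethyl and methylthio groups end up on neighbouring ring atoms. Two bonds form, N1-C9 and N2-C6, and a five-membered ring closes through C9, N1, N5, N2 and C6. C9-C6 is the triple bond as drawn and a ring bond in the product.

The step drawn here, read from left to right, is a 1,3-dipolar cycloaddition of an azide to an alkyne.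

The saddle point and the minima on both sides were optimised at B3LYP-D3(BJ)/def2-SVP in the gas phase. Every other level here is a single point on those geometries. How high is the saddle point above the two separate molecules at each level? How far does that number differ from level to level, for this one saddle point? And what does each level say about the energy of the ring relative to the two starting molecules?

The level is B3LYP-D3(BJ)/def2-SVP in the gas phase and the energies are given in electronic energy, unless something else is named; a barrier is counted from the separated molecules. The geometry's own level gives a 13.1 kcal/mol barrier in electronic energy above the separated molecules at B3LYP-D3(BJ)/def2-SVP in the gas phase.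

Two of the single points share a basis set. In the calculation, one of them comes to an 18.7 kcal/mol barrier in electronic energy above the separated molecules at M06-2X/6-311+G(d,p)//B3LYP-D3(BJ)/def2-SVP in the gas phase. The second comes to a 19.3 kcal/mol barrier in electronic energy above the separated molecules at ωB97X-D/6-311+G(d,p)//B3LYP-D3(BJ)/def2-SVP in the gas phase. The third single point, with a basis set of its own, comes to an 18.9 kcal/mol barrier in electronic energy above the separated molecules at ωB97M-V/def2-TZVP//B3LYP-D3(BJ)/def2-SVP in the gas phase.

Now the other end of the step, the finished ring. The geometry's own level gives a reaction energy of -75.2 kcal/mol in electronic energy between the separate, relaxed molecules of the two sides at B3LYP-D3(BJ)/def2-SVP in the gas phase. In the same order as the barriers, the single points start with a reaction energy of -74.9 kcal/mol in electronic energy between the separate, relaxed molecules of the two sides at M06-2X/6-311+G(d,p)//B3LYP-D3(BJ)/def2-SVP in the gas phase. Then comes a reaction energy of -76.1 kcal/mol in electronic energy between the separate, relaxed molecules of the two sides at ωB97X-D/6-311+G(d,p)//B3LYP-D3(BJ)/def2-SVP in the gas phase. The last entry is a reaction energy of -74.7 kcal/mol in electronic energy between the separate, relaxed molecules of the two sides at ωB97M-V/def2-TZVP//B3LYP-D3(BJ)/def2-SVP in the gas phase.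

Back to the saddle point, with each single-point barrier set beside the one at the geometry's own level, same order again. Set against B3LYP-D3(BJ)/def2-SVP, M06-2X/6-311+G(d,p)//B3LYP-D3(BJ)/def2-SVP raises the barrier, counted from the separated molecules, by 5.6 kcal/mol, both in electronic energy in the gas phase. Next on that basis set, set against B3LYP-D3(BJ)/def2-SVP, ωB97X-D/6-311+G(d,p)//B3LYP-D3(BJ)/def2-SVP raises the barrier, counted from the separated molecules, by 6.2 kcal/mol, both in electronic energy in the gas phase. And for the level with its own basis set, set against B3LYP-D3(BJ)/def2-SVP, ωB97M-V/def2-TZVP//B3LYP-D3(BJ)/def2-SVP raises the barrier, counted from the separated molecules, by 5.8 kcal/mol, both in electronic energy in the gas phase.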